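Shown `c1(ccc(cc1)N(Cc1[c:2](nc2c(cccc2)c1)[Cl:7])C)Cl.c1c[c:8]([O-:6])ccc1>>c1c2n[c:2]([O:6][c:8]3ccccc3)c(CN(C)c3ccc(cc3)Cl)cc2ccc1.[Cl-:7]`, the forecaster thought first of the ring nitrogen next to C2. In kind, the step is an attack of an anionic nucleophile at an aromatic carbon that bears a halogen. As drawn, the phenoxide oxygen O6 bonds to C2, the ring carbon that bears Cl7: C2-O6 forms, C2-Cl7 breaks, and chloride leaves as an anion.

The forecaster reasoned that this nitrogen would take up negative charge as O6 added and that the fused benzene ring would spread it further. The forecaster reasoned that no nitro-type acceptor was present to stabilise an addition intermediate. It expected a single transition state with chloride as a good leaving group. The charge there should be shared among the oxygen, the ring nitrogen and the departing chlorine. The forecaster thought that a soft, delocalised phenoxide would gain less from bonding to carbon than an alkoxide. That should raise the barrier and put the transition state later with respect to carbon-oxygen bonding. The forecaster reasoned that the neighbouring aminomethyl substituent would donate nothing useful to the ring and would raise the barrier slightly. It also thought that any binding of the phenoxide by that substituent's hydrogens would have to be partly given back on the climb. It pictured a transition state with the carbon-oxygen bond substantially formed but longer than in the product and with the carbon-chlorine bond stretched.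

Gas-phase electronic energy is meant, counted from the complex of both partners. The source of both energies and geometries is a neural network potential named OrbMol v2. The computation shows a barrier of 18.4 kcal/mol. The blind guess of 17.0 kcal/mol for the barrier lies 1.4 kcal/mol under the calculated value. For the step as a whole there is a reaction energy that comes to -21.8 kcal/mol between the two end minima, the products staying together as one complex. One conformer and arrangement of the partners was followed, and a lower one is not ruled out.

Now the geometry. GFN2-xTB provided charges and Wiberg bond orders. The product structure has a C2-O6 length of 1.37 Å at the path's product end. The computed saddle point has a C2-O6 length of 1.74 Å in the transition structure. The forecast of 1.85 Å for C2-O6 is 0.11 Å longer than the calculated value. That structure carries a bond order of 0.53 for C2-O6 and a bond order of 1.15 for C8-O6. Turning to the bond that breaks, the saddle point shows a bond order of 0.84 for C2-Cl7. The reactant side has a C2-Cl7 separation of 1.76 Å in the path's first minimum, and the saddle point has a C2-Cl7 length of 1.83 Å at the saddle point. The forecast of 2.15 Å for C2-Cl7 is 0.32 Å longer than the calculated value. The potential mimics ωB97M-V in def2-TZVPD. The energy of the saddle point was lowered by three tenths of a kcal/mol, to match DFT on similar steps.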